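`C/[N+:1]([CH2-:5])=[CH:7]\C#N.CC(C)(C)[C:8]#[CH:2]>>CC(C)(C)[C:8]1=[CH:2][CH2:5][N:1](C)[C@@H:7]1C#N`

`C/[N+:1]([CH2-:5])=[CH:7]\C#N.FC(F)(F)[C:8]#[CH:2]>>C[N:1]1[CH2:5][CH:2]=[C:8](C(F)(F)F)[C@@H:7]1C#N`

The pair shown is made of two reactions of a single class: from left to right as drawn, a 1,3-dipolar cycloaddition of an azomethine ylide to an alkyne each time.

Same in both: the azomethine ylide on the left-hand side, with N1 carrying a methyl group and drawn with a positive charge, bonded to the methylene end C5, drawn with a negative charge, and double-bonded to C7, which bears the cyano group and one hydrogen. Its partner on the left is a terminal alkyne, with C2 carrying the hydrogen and C8 carrying the substituent, joined by the triple bond C8-C2. The right-hand side is one neutral molecule in each member, a five-membered ring of N1, C5, C2, C8 and C7. New on that side: C7-C8 and C5-C2, two carbon-carbon single bonds, both in the ring. C8-C2 is a double bond there, the carbon-nitrogen bond at C7 is single, and the two drawn charges are gone. The one change of group: the tert-butyl member has a tert-butyl group on C8, the trifluoromethyl member a trifluoromethyl group. On each side the group sits on C8, itself an atom whose bonds change: on the left an alkyne carbon, on the right a ring carbon carrying the new bond C7-C8 and the double bond to C2.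

One definition serves both members: right-hand side less left-hand side, taken between the separate, relaxed molecules of the two sides; lower means further towards the negative; at 1.0 kcal/mol or less apart, two reaction energies are too close to call; the structures of reactants and products were optimised once, in the gas phase, and both media use them; the reaction energies compared are electronic ones, from the single level B3LYP-D3(BJ)/def2-SVP. The tert-butyl member's reaction energy in the gas phase amounts to -72.7 kcal/mol, the trifluoromethyl member's to -79.6 kcal/mol: a difference of 6.9 kcal/mol, and the trifluoromethyl member lies lower. In a conductor-like polarizable continuum model of toluene the tert-butyl member shows a reaction energy of -69.6 kcal/mol, the trifluoromethyl member one of -77.1 kcal/mol; the trifluoromethyl member's reaction energy is the lower of the two, by 7.5 kcal/mol. The difference, the trifluoromethyl member's reaction energy less the tert-butyl member's, is itself a reaction energy: that of a formal exchange, the trifluoromethyl member's reaction run forwards and the tert-butyl member's run backwards. The shifts from the gas phase to the conductor-like model of toluene are +3.1 kcal/mol (the tert-butyl member) and +2.5 kcal/mol (the trifluoromethyl member): the difference goes from -6.9 kcal/mol to -7.5 kcal/mol, a change of 0.6 kcal/mol. For 545 pairs from 374 reactions of the class, 0.4 kcal/mol is the median size of a difference's change, 2.3 kcal/mol that of a reaction energy's shift; in eight pairs out of ten the change is 0.8 kcal/mol or less; a lower member can be named in the gas phase in 468 pairs: in the conductor-like model of toluene the same member is lower in 462, the other in none, and the call is too close in 6; this pair was itself counted. If a further pair from the class is to be judged, carry the difference in the gas phase over unchanged; eight times out of ten the difference in the conductor-like model of toluene lies within 0.8 kcal/mol of that; in 462 of the 468 ranked pairs the lower member stays the same; one reaction energy alone shifts by 2.3 kcal/mol in the median, at least double the 0.4 kcal/mol of a difference; the counts compare one setting with the other and give no verdict on the continuum model. In this pair the difference changes by 0.6 kcal/mol, within the rule's 0.8 kcal/mol; the trifluoromethyl member stays the lower member, in the gas phase and in the conductor-like model of toluene.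

How often such an estimate holds was counted on some computed cases of the class; for further cases it may hold less often.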